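`CC(C)OC[C@@:1]1([F:3])[N:4]=[N:9]1`

Which bonds does this step make and break: C1-N4, C1-N9, N4-N9? You read that off the labels in `CC(C)OC[C@@:1]1([F:3])[N:4]=[N:9]1>>CC(C)OC[C:1][F:3].[N:4]#[N:9]`. As drawn, from left to right, this step is a loss of dinitrogen from a diazirine to a carbene. You start on one side with a single molecule, a diazirine, whose three-membered ring holds one carbon and two nitrogens. What is gone on the product side? C1-N4 and C1-N9 break, and both nitrogens leave C1. What is new? No new pair of atoms is joined; N4-N9, drawn as a double bond in the ring, rises to a triple bond, and that is the dinitrogen molecule. What else sits at C1? You find F3 and a methylene carbon, and that methylene leads through an ether oxygen to an isopropyl group. The other product is the carbene, with C1 bound to F3 and the methylene. N4 and N9 carry no substituent.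

One set of geometries, optimised at B3LYP-D3(BJ)/def2-SVP, serves both levels; a reaction energy is the difference between the separate, relaxed molecules of the two sides; the comparison is of electronic energies in the gas phase. For this step the calculation gives a reaction energy of 13.7 kcal/mol at B3LYP-D3(BJ)/def2-SVP and of 7.2 kcal/mol at ωB97M-V/def2-TZVP; that is a shift of -6.5 kcal/mol. Over 107 counted steps of this class, the shift has its median at -6.2 kcal/mol; -6.8 kcal/mol to -5.3 kcal/mol holds eight of ten; this step, one of those counted, lies inside that span. For a further step of this class, the class's rule gives its reaction energy at ωB97M-V/def2-TZVP as the one at B3LYP-D3(BJ)/def2-SVP less 6.2 kcal/mol, allowing 0.9 kcal/mol, as far as that span reaches from the median; the margin tells how well the one level can stand in for the other in this class, not how accurate either is. This step by the rule: 13.7 kcal/mol less 6.2 kcal/mol comes to 7.5 kcal/mol, where ωB97M-V/def2-TZVP gives 7.2 kcal/mol; 0.3 kcal/mol apart, inside the margin.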